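`O=[C:2]=[CH:6]F.C1CO[CH:4]=[CH:9]C1`

How high is the barrier when fluoroketene adds across the double bond of dihydropyran, and how far does that figure differ with the surroundings?

Let us start with what sits on the reacting atoms. In the ketene, C2 carries the oxygen and is doubly bonded to C6, and it bears no hydrogen. C6 carries the fluorine and one hydrogen. In the ring partner, C4 is bonded directly to the ring oxygen, carries one hydrogen and is doubly bonded to C9. C9 also carries one hydrogen, and from it a chain of three methylene groups runs back to the ring oxygen. The reaction as drawn is `O=[C:2]=[CH:6]F.C1CO[CH:4]=[CH:9]C1>>O=[C:2]1[C@H:6](F)[C@H:9]2CCCO[C@@H:4]12`.

Now read the two sides against each other. On the right, C2 is a ketone carbon with a new neighbour, C4, so the C2-C4 bond joins the carbonyl carbon to the carbon that bears the ring oxygen. The C6-C9 bond forms as well, joining the carbon that bears the fluorine to the carbon at the head of the methylene chain. So two bonds form. C6-C2 drops to a single bond, and C4-C9 drops to a single bond.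

The product as drawn holds a four-membered ring, a cyclobutanone, fused to the six-membered ring. Its four carbons are C2, C6, C9 and C4, and it shares the C4-C9 bond with the six-membered ring. The ring oxygen and the three methylene groups stay as they were, and the fluorine stays on C6. The drawn product also fixes a configuration at C6, C9 and C4. That is the whole change in bonding for this step, and the height of its barrier is a matter for calculation.

No structure was relaxed in a solvent: each number there rests on single points at the gas-phase geometries and is set against the gas phase; energies are electronic, at B3LYP-D3(BJ)/def2-SVP, the barrier counted from the complex of the two partners; 0.5 kcal/mol or less counts as about the same. The calculation finds a barrier of 20.7 kcal/mol in the gas phase. In acetonitrile the conductor-like model lowers the barrier by 4.8 kcal/mol and SMD lowers it by 4.7 kcal/mol. In toluene the conductor-like model lowers the barrier by 2.5 kcal/mol and SMD lowers it by 2.4 kcal/mol. In the conductor-like model the barrier comes out 2.3 kcal/mol lower in acetonitrile than in toluene. Charges are IAO charges. The labelled atoms are the two ketene carbons C2 and C6 and the two ring carbons C4 and C9: C2-C4 and C6-C9 form, and C6-C2 and C4-C9 each drop to a single bond. The labelled atoms bear 0.32 e less charge, whatever its sign, at the transition state than at the reactant end of the path. Of every 100 steps computed alike whose labelled atoms bear over 0.10 e less charge, signs aside, at the transition state, acetonitrile in the conductor-like model lowers the barrier in 31, leaves it about the same in 36 and raises it in 33: this step is one of the 31 with the lower barrier; in SMD acetonitrile lowers this step's barrier.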